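The diene `[CH2:5]=[CH:9]/[CH:7]=[CH:4]\Cl` carries a chlorine on its terminal carbon C4, and the aldehydes `[O:2]=[CH:1]C(F)F` and `[O:2]=[CH:1]c1ncco1` carry a difluoromethyl group and an oxazol-2-yl group on the carbonyl carbon C1. Drawn with labels, the difluoromethyl reaction is `Cl/[CH:4]=[CH:7]\[CH:9]=[CH2:5].FC(F)[CH:1]=[O:2]>>FC(F)[C@H:1]1[C@@H:4](Cl)[CH:7]=[CH:9][CH2:5][O:2]1`. C4-C1 forms and C5-O2 forms, closing a six-membered ring, while C7-C9 rises to a double bond and C1-O2, C4-C7 and C5-C9 drop to single bonds. The varied group stands directly on an atom that gains a bond, and the two reactions differ in nothing else.

The forecaster reasoned that the difluoromethyl group would pull electron density out of the carbonyl through the single bonds and would make C1 more electrophilic. The forecaster assumed that this group would have no conjugation to give up as C1 turns tetrahedral. The oxazol-2-yl group was thought to lower the carbonyl acceptor orbital by conjugation. That conjugation should also stabilise the aldehyde before reaction, and part of it would be lost as C1 rehybridises. The forecaster concluded that the difluoromethyl member would have the lower barrier, and it expected a moderate gap.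

Unless the sentence names something else, read every energy as electronic energy at ωB97M-V/def2-TZVP on geometries from B3LYP-D3(BJ)/def2-SVP in the gas phase and every barrier as measured from the separated molecules. Each member's transition state is the exo one; the endo paths are not compared here. The blind forecast that the difluoromethyl member would have the lower barrier holds: the barrier in electronic energy above the separated molecules at ωB97M-V/def2-TZVP//B3LYP-D3(BJ)/def2-SVP in the gas phase for the oxazol-2-yl member, 30.8 kcal/mol, is higher than that for the difluoromethyl member, 27.7 kcal/mol. On the size of the effect, the blind forecast of 2.0 kcal/mol for the gap by which the difluoromethyl member would lie below the other, both barriers taken in electronic energy above the separated molecules at ωB97M-V/def2-TZVP//B3LYP-D3(BJ)/def2-SVP in the gas phase, came out 1.1 kcal/mol too small, which counts as a hit. Stated from one member to the other, the barrier in electronic energy above the separated molecules at ωB97M-V/def2-TZVP//B3LYP-D3(BJ)/def2-SVP in the gas phase of the oxazol-2-yl member lies 3.1 kcal/mol above that of the difluoromethyl member.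

Attention now moves to the transition states, and to the new bond at the atom that carries the group. C4-C1 at the transition state of the difluoromethyl member, 2.10 Å, is shorter than that bond at the transition state of the oxazol-2-yl member, 2.20 Å. Bond orders are Wiberg bond orders in the IAO basis, at B3LYP-D3(BJ)/def2-SVP. On that scale, the share of its change in bond order that C4-C1 has made at the transition state of the difluoromethyl member, 43%, and that at the transition state of the oxazol-2-yl member, 40%, are about the same. The other new bond closes at the carbonyl oxygen. C5-O2 at the transition state of the difluoromethyl member, 2.06 Å, is longer than that bond at the transition state of the oxazol-2-yl member, 1.92 Å, and the share of its change in bond order that C5-O2 has made at the transition state of the oxazol-2-yl member, 44%, is larger than that at the transition state of the difluoromethyl member, 35%. Within the oxazol-2-yl member, at the transition state of the oxazol-2-yl member, C5-O2 and C4-C1 are about equally far along. Along the path as a whole, the transition state of the difluoromethyl member is early, and the transition state of the oxazol-2-yl member is central.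

The two reactions end in the rings `FC(F)[C@@H]1OCC=C[C@@H]1Cl` and `Cl[C@H]1C=CCO[C@H]1c1ncco1`, and the reaction energy in electronic energy between the separate, relaxed molecules of the two sides at ωB97M-V/def2-TZVP//B3LYP-D3(BJ)/def2-SVP in the gas phase for the difluoromethyl member, -32.8 kcal/mol, is lower than that for the oxazol-2-yl member, -25.9 kcal/mol. For the barriers once more, the barrier in electronic energy above the separated molecules at B3LYP-D3(BJ)/def2-SVP in the gas phase for the oxazol-2-yl member, 24.9 kcal/mol, is higher than that for the difluoromethyl member, 20.7 kcal/mol.

Does the C4-C1 distance at the transition state go along with the barrier here?

In this pair the lower barrier in electronic energy above the separated molecules at ωB97M-V/def2-TZVP//B3LYP-D3(BJ)/def2-SVP in the gas phase goes with the shorter C4-C1 distance at the transition state.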